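A: In `CO[C@@H:3]1[CH:6]=[C:7](c2ccncc2)[C:8]1=O` the carbons C3, C6, C7 and C8 make up a four-membered ring. C3 carries the methoxy group and one hydrogen, C6 carries one hydrogen, C7 carries the pyridine ring, and C8 is the carbonyl carbon, bonded to both C3 and C7. C6 and C7 are joined by the ring's double bond.

B: And the other side of the arrow?

A: The other side is `CO/[CH:3]=[CH:6]/[C:7](c1ccncc1)=[C:8]=O`, an open chain. The methoxy group stays on C3 and the pyridine ring stays on C7. C3 and C6 are now doubly bonded, C7 is doubly bonded to C8, and C8 is doubly bonded to its oxygen.

B: So what changes, bond by bond?

A: C8-C3 breaks. C6-C3 rises to a double bond, C7-C6 drops to a single bond, and C8-C7 rises to a double bond. That makes one bond lost and three changes of order, all among the four ring carbons.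

B: The step drawn here, read from left to right, is an electrocyclic ring opening of a cyclobutenone to a vinylketene. How high is the climb for that step, and how much of the number belongs to the level at which it is taken?

A: The saddle point and the minima on both sides were optimised at B3LYP-D3(BJ)/def2-SVP, and every other level is a single point on those geometries. The level is B3LYP-D3(BJ)/def2-SVP in the gas phase and the energies are given in electronic energy, unless something else is named; a barrier is counted from the reactant at its lowest located minimum. The calculation gives the step a barrier in electronic energy above the reactant at its lowest located minimum at B3LYP-D3(BJ)/def2-SVP in the gas phase that comes to 20.9 kcal/mol.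

B: Keep those geometries and change the level. What does each one give?

A: A single point yields a barrier in electronic energy above the reactant at its lowest located minimum at B3LYP/def2-SVP//B3LYP-D3(BJ)/def2-SVP in the gas phase that comes to 21.5 kcal/mol. The single point after that returns a barrier in electronic energy above the reactant at its lowest located minimum at PBE0-D3(BJ)/def2-TZVP//B3LYP-D3(BJ)/def2-SVP in the gas phase that comes to 22.0 kcal/mol. The last of the four levels delivers a barrier in electronic energy above the reactant at its lowest located minimum at ωB97X-D/def2-SVP//B3LYP-D3(BJ)/def2-SVP in the gas phase that comes to 25.6 kcal/mol.

B: Those are barriers. What about the two ends of the step? Which sign does the reaction energy carry at each level, and what size?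

A: Computed for the two sides, the step has a reaction energy of -5.7 kcal/mol in electronic energy between the separate, relaxed molecules of the two sides at B3LYP-D3(BJ)/def2-SVP in the gas phase. The next single point comes out with a reaction energy of -5.1 kcal/mol in electronic energy between the separate, relaxed molecules of the two sides at B3LYP/def2-SVP//B3LYP-D3(BJ)/def2-SVP in the gas phase. The one after it brings a reaction energy of -3.3 kcal/mol in electronic energy between the separate, relaxed molecules of the two sides at PBE0-D3(BJ)/def2-TZVP//B3LYP-D3(BJ)/def2-SVP in the gas phase. The last single point carries a reaction energy of -1.8 kcal/mol in electronic energy between the separate, relaxed molecules of the two sides at ωB97X-D/def2-SVP//B3LYP-D3(BJ)/def2-SVP in the gas phase.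

B: Now the barrier again, each level set against the geometry's own level, in the order you took them. By how much does the first single point shift it, and in which direction?

A: Going from B3LYP-D3(BJ)/def2-SVP to B3LYP/def2-SVP//B3LYP-D3(BJ)/def2-SVP, in electronic energy in the gas phase, moves the barrier, counted from the reactant at its lowest located minimum, by 0.6 kcal/mol, which counts as about the same.

B: And the next single point?

A: Going from B3LYP-D3(BJ)/def2-SVP to PBE0-D3(BJ)/def2-TZVP//B3LYP-D3(BJ)/def2-SVP, in electronic energy in the gas phase, raises the barrier, counted from the reactant at its lowest located minimum, by 1.1 kcal/mol.

B: The last of them?

A: Going from B3LYP-D3(BJ)/def2-SVP to ωB97X-D/def2-SVP//B3LYP-D3(BJ)/def2-SVP, in electronic energy in the gas phase, raises the barrier, counted from the reactant at its lowest located minimum, by 4.6 kcal/mol.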